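A: Read the two reactants as drawn: `Cl[C@H:3]1[CH2:5][C:6](c2ccccc2)=[N:7]1` is the chloro member and `F[C@@H:3]1[CH2:5][C:6](c2ccccc2)=[N:7]1` is the fluoro member. Both are four-membered rings with a phenyl group on the carbon of the carbon-nitrogen double bond. The halogen stands on C3, and C3 is one end of the bond that breaks, C5-C3.

B: What else changes in the step?

A: N7-C3 rises to a double bond, C5-C6 rises to a double bond, and C6-N7 drops to a single bond. The ring opens to a chain, `C=C(/N=C/Cl)c1ccccc1` on the chloro side and `C=C(/N=C/F)c1ccccc1` on the fluoro side.

B: The one change therefore sits directly on a reacting atom. What would one expect from it?

A: The forecaster pictured C3 as taking on imine character during the opening. It reasoned that fluorine would stiffen that carbon and resist its change toward a trigonal centre. It expected fluorine to sit more comfortably in the ring. It argued that the polarizable chlorine would adapt better to the delocalized open framework. The forecaster expected the chloro member to have the lower barrier, and it guessed a size for the gap.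

B: What do the barriers look like?

A: Unless something else is named, an energy here is an electronic energy at ωB97M-V/def2-TZVP on geometries from B3LYP-D3(BJ)/def2-SVP in the gas phase, and a barrier is counted from the reactant at its lowest located minimum. The blind forecast that the chloro member would have the lower barrier does not hold: the barrier in electronic energy above the reactant at its lowest located minimum at ωB97M-V/def2-TZVP//B3LYP-D3(BJ)/def2-SVP in the gas phase for the fluoro member, 30.6 kcal/mol, is lower than that for the chloro member, 33.4 kcal/mol. As for the size of the gap, the blind forecast of 3.0 kcal/mol for the gap by which the chloro member would lie below the other, both barriers taken in electronic energy above the reactant at its lowest located minimum at ωB97M-V/def2-TZVP//B3LYP-D3(BJ)/def2-SVP in the gas phase, came out 5.8 kcal/mol too large.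

B: Put the two members side by side for me.

A: In the calculation, the barrier in electronic energy above the reactant at its lowest located minimum at ωB97M-V/def2-TZVP//B3LYP-D3(BJ)/def2-SVP in the gas phase of the fluoro member lies 2.8 kcal/mol below that of the chloro member.

B: The halogen stands on C3. Which bond is the next to ask about?

A: The one that breaks. In the optimised saddle points, C5-C3 at the transition state of the chloro member, 2.09 Å, and that bond at the transition state of the fluoro member, 2.08 Å, are about the same.

B: Where does each saddle point stand on the path?

A: The bond orders are of Wiberg's kind, in the IAO basis, at B3LYP-D3(BJ)/def2-SVP. The transition state is central in both members.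

B: And where does the step end?

A: Comparing the two sides of each step, the reaction energy in electronic energy between the separate, relaxed molecules of the two sides at ωB97M-V/def2-TZVP//B3LYP-D3(BJ)/def2-SVP in the gas phase for the fluoro member, -2.3 kcal/mol, is lower than that for the chloro member, 0.4 kcal/mol.

B: How do the barriers look at the level of the geometries?

A: There the calculation has it that the barrier in electronic energy above the reactant at its lowest located minimum at B3LYP-D3(BJ)/def2-SVP in the gas phase for the fluoro member, 27.6 kcal/mol, is lower than that for the chloro member, 29.7 kcal/mol.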